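Notes to self, starting from the groups on and next to the reacting atoms as drawn: `C=C[N:6]=[N+:4]=[N-:1].CC(=O)OC[C:5]#[C:2]C>>C=C[n:6]1[n:4][n:1][c:2](C)[c:5]1COC(C)=O`.

The step drawn here, read from left to right, is a 1,3-dipolar cycloaddition of an azide to an alkyne.

The azide is `C=C[N:6]=[N+:4]=[N-:1]`, a chain of three nitrogens with a vinyl group on N6; N4 carries the formal plus charge and N1, the free end of the chain, the formal minus charge. The alkyne is `C[C:2]#[C:5]COC(C)=O`, an internal one: C2 carries a methyl group, C5 carries a methylene that links through oxygen to an acetate ester, and neither alkyne carbon has a hydrogen. The product `C=C[n:6]1[n:4][n:1][c:2](C)[c:5]1COC(C)=O` is a single molecule, a triazole with a five-membered ring of three nitrogens and two carbons. The azide brings N6, N4 and N1 to that ring, and the alkyne brings C5 and C2.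

Two bonds form and none breaks outright. N6-C5 is a new bond between the vinyl-bearing nitrogen and the carbon with the ester arm. N1-C2 is a new bond between the free end of the azide and the carbon with the methyl group. C5-C2, triple in the alkyne, is a ring bond in the product, and N4-N1 is a ring bond as well. The formal charges on N4 and N1 are gone from the product as drawn.

In this class two molecules become one; a single level serves throughout, B3LYP-D3(BJ)/def2-SVP in the gas phase, for geometries and harmonic frequencies too; for both reaction energies the reactant side's energy is taken off the product side's: a difference between the separate, relaxed molecules of the two sides; free energies are for ideal gases at 298.15 K, each species at 1 atm. This step's reaction energy: -73.6 kcal/mol in electronic energy, -53.4 kcal/mol in free energy; the correction is +20.2 kcal/mol. +16.8 kcal/mol is the entropy term by itself: two freely moving molecules have become one, which trades translation and rotation for vibration; zero-point energy and thermal enthalpy make up the other +3.4 kcal/mol of the correction. Over 22,021 computed steps of every class in which two molecules become one (up to 28 non-hydrogen atoms), the middle one of the corrections is +18.1 kcal/mol; four in five stay between +16.1 kcal/mol and +19.7 kcal/mol; so a step of no known class is estimated by its electronic reaction energy plus 18.1 kcal/mol, with 2.0 kcal/mol as the margin. That margin comes from the classes counted, most of them cycloadditions, and does not hold for every class: many steps that join two molecules add only about 15 kcal/mol. For the 427 steps counted in this class alone the correction has a median of +18.3 kcal/mol and spans +16.9 kcal/mol to +19.8 kcal/mol in four cases of five; the step told here stands over that range. The class's rule gives a further step's reaction energy in free energy as its electronic reaction energy plus 18.3 kcal/mol, give or take 1.5 kcal/mol, that range's farthest reach from its median; neither margin says how accurate a reaction energy is at this level: each measures the spread of the correction. The coarser rule, worked on this step, gives -55.5 kcal/mol where the calculation has -53.4 kcal/mol: 2.1 kcal/mol apart, outside the coarser rule's margin of 2.0 kcal/mol. Worked with the class's median, -73.6 kcal/mol plus 18.3 kcal/mol comes to -55.3 kcal/mol, 1.9 kcal/mol from the computed -53.4 kcal/mol, outside the class's margin of 1.5 kcal/mol; of the two the class's rule lands nearer.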